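`CC(=O)N[c:1]1o[cH:4][cH:9][cH:6]1.c1cc(C[CH:2]=[O:7])co1`

C1 of the furan ring carries the acetamido nitrogen and is bonded to the ring oxygen. C4 stands on the other side of that oxygen and bears a hydrogen, and C6 and C9 are the two ring carbons that link C1 to C4. In the partner, C2 is the aldehyde carbon, double-bonded to O7 and joined through a methylene group to a second furan ring.

Which bonds change? The step as drawn is `CC(=O)N[c:1]1o[cH:4][cH:9][cH:6]1.c1cc(C[CH:2]=[O:7])co1>>CC(=O)N[C@@:1]12O[C@@H:4]([CH:9]=[CH:6]1)[O:7][C@@H:2]2Cc1ccoc1`. Two bonds form, C1-C2 and C4-O7. C2-O7 drops to a single bond, C6-C9 rises to a double bond, and C1-C6 and C9-C4 drop to single bonds. At the transition state the reacting atoms form a ring of six atoms, in the exo arrangement.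

As drawn, from left to right, this step is a hetero-Diels-Alder reaction of a diene with a heterodienophile.

What should this cost, and what should it return? The forecaster reasoned that the furan would have to give up its ring conjugation and that the carbonyl pi bond would be strong. It thought the amide donor would lower this cost somewhat. The forecaster argued that two new bonds should replace two pi bonds. It reasoned that the lost conjugation and the bicyclic bridge should erode the gain. The forecaster expected a downhill reaction.

How high is the barrier? Unless the sentence names something else, read every energy as electronic energy at ωB97M-V/def2-TZVP on geometries from B3LYP-D3(BJ)/def2-SVP in the gas phase and every barrier as measured from the separated molecules. The calculation arrives at a 24.0 kcal/mol barrier at ωB97M-V/def2-TZVP//B3LYP-D3(BJ)/def2-SVP in the gas phase, in electronic energy, above the separated molecules. The blind forecast of 27.0 kcal/mol for the barrier in electronic energy above the separated molecules at ωB97M-V/def2-TZVP//B3LYP-D3(BJ)/def2-SVP in the gas phase lies 3.0 kcal/mol over the calculated value.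

What becomes of that barrier in other kinds of energy? Zero-point energy is the vibrational energy that a molecule keeps even at absolute zero. With that term the saddle point stands at a 25.9 kcal/mol barrier at ωB97M-V/def2-TZVP//B3LYP-D3(BJ)/def2-SVP in the gas phase, in electronic energy with zero-point energy, above the separated molecules. Next comes a 25.0 kcal/mol barrier at ωB97M-V/def2-TZVP//B3LYP-D3(BJ)/def2-SVP in the gas phase, in enthalpy, above the separated molecules. The step to free energy brings a 40.3 kcal/mol barrier at ωB97M-V/def2-TZVP//B3LYP-D3(BJ)/def2-SVP in the gas phase, in free energy (harmonic, 1 atm), above the separated molecules. The treatment of the low modes gives a 40.9 kcal/mol barrier at ωB97M-V/def2-TZVP//B3LYP-D3(BJ)/def2-SVP in the gas phase, in free energy (low modes after Grimme, 1 atm), above the separated molecules. The standard state then appears in a 38.4 kcal/mol barrier at ωB97M-V/def2-TZVP//B3LYP-D3(BJ)/def2-SVP in the gas phase, in free energy (harmonic, 1 M), above the separated molecules and in a 39.0 kcal/mol barrier at ωB97M-V/def2-TZVP//B3LYP-D3(BJ)/def2-SVP in the gas phase, in free energy (low modes after Grimme, 1 M), above the separated molecules.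

What do other levels make of the same geometries? With the saddle point and the minima on both sides kept as optimised at B3LYP-D3(BJ)/def2-SVP, the barrier in electronic energy above the separated molecules in the gas phase comes to 22.0 kcal/mol at B3LYP-D3(BJ)/def2-SVP, 30.7 kcal/mol at B3LYP/6-31G(d), 26.4 kcal/mol at B3LYP-D3(BJ)/def2-TZVP, 23.1 kcal/mol at ωB97X-D/def2-SVP and 24.0 kcal/mol at ωB97M-V/def2-TZVP. With B3LYP-D3(BJ)/def2-SVP as the reference, B3LYP/6-31G(d)//B3LYP-D3(BJ)/def2-SVP gives a barrier, counted from the separated molecules, that is 8.7 kcal/mol higher, in electronic energy in the gas phase. With B3LYP-D3(BJ)/def2-SVP as the reference, B3LYP-D3(BJ)/def2-TZVP//B3LYP-D3(BJ)/def2-SVP gives a barrier, counted from the separated molecules, that is 4.4 kcal/mol higher, in electronic energy in the gas phase. With B3LYP-D3(BJ)/def2-SVP as the reference, ωB97X-D/def2-SVP//B3LYP-D3(BJ)/def2-SVP gives a barrier, counted from the separated molecules, that is 1.1 kcal/mol higher, in electronic energy in the gas phase.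

And the continuum models? The barrier, counted from the separated molecules, rises by 2.8 kcal/mol on the way from the gas phase into a conductor-like polarizable continuum model of acetonitrile, at B3LYP-D3(BJ)/def2-SVP, in electronic energy, and the barrier, counted from the separated molecules, rises by 2.8 kcal/mol on the way from the gas phase into the SMD (solvation model based on density) continuum model of acetonitrile, at B3LYP-D3(BJ)/def2-SVP, in electronic energy. The barrier, counted from the separated molecules, rises by 1.5 kcal/mol on the way from the gas phase into a conductor-like polarizable continuum model of toluene, at B3LYP-D3(BJ)/def2-SVP, in electronic energy, and the barrier, counted from the separated molecules, rises by 1.7 kcal/mol on the way from the gas phase into the SMD (solvation model based on density) continuum model of toluene, at B3LYP-D3(BJ)/def2-SVP, in electronic energy.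

Where does the step lead? The path ends with a 9.0 kcal/mol reaction energy at ωB97M-V/def2-TZVP//B3LYP-D3(BJ)/def2-SVP in the gas phase, in electronic energy, between the minima at the two ends of the path. The geometry's own level has a 16.6 kcal/mol reaction energy at B3LYP-D3(BJ)/def2-SVP in the gas phase, in electronic energy, between the minima at the two ends of the path. The separate molecules show a -2.2 kcal/mol reaction energy at ωB97M-V/def2-TZVP//B3LYP-D3(BJ)/def2-SVP in the gas phase, in electronic energy, between the separate, relaxed molecules of the two sides. The blind forecast of -4.0 kcal/mol for the reaction energy in electronic energy between the separate, relaxed molecules of the two sides at ωB97M-V/def2-TZVP//B3LYP-D3(BJ)/def2-SVP in the gas phase lies 1.8 kcal/mol under the calculated value and counts as a hit.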